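Take the drawing with me, everyone: `CC(C)/[CH:5]=[CH:7]/[CH2:3][N:1]=[N+:4]=[N-:8]>>CC(C)[C@@H:5]([CH:7]=[CH2:3])[N:8]=[N+:4]=[N-:1]`. What sits on the reacting atoms? On the left, C5 carries an isopropyl group and one hydrogen, and it is double-bonded to C7. C7 carries only a hydrogen and links C5 to C3. C3 is a methylene carbon, and its other neighbour is N1, the start of the azide chain N1, N4, N8, with the formal plus charge on N4 and the formal minus charge on N8. On the right, the isopropyl group is still on C5, but C5 now holds the far end of that chain, and C3 has become a methylene end.

What has to change? N8-C5 forms and N1-C3 breaks, while C3-C7 rises to a double bond and C7-C5 drops to a single bond. The step drawn here, read from left to right, is a [3,3]-sigmatropic shift of an allylic azide (Winstein rearrangement).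

You now have three open questions. Does anything lie between the two ends of the path? How far has each bond come at the transition state? How high is the barrier? Take the path itself: the path runs in one stage.

Now the transition state. How long are the two key bonds there? The optimised structure has N8-C5 at 2.13 Å and N1-C3 at 2.12 Å at the transition state. For comparison, take N1-C3 at 1.48 Å at the reactant end of the path and N8-C5 at 1.49 Å at the product end of the path.

You also need a definition for what comes next: by bond order is meant the Wiberg bond order in the IAO basis, by charge the IAO charge, at B3LYP-D3(BJ)/def2-SVP. The calculation puts the two key bonds at a bond order of 0.34 for N8-C5 at the transition state and a bond order of 0.35 for N1-C3. Along the carbon chain, you find a bond order of 1.49 for C3-C7 and a bond order of 1.43 for C7-C5. How far has each key bond travelled? N8-C5 stands at 36% of its change in bond order, and N1-C3 stands at 63% of its change in bond order. Which one has come further? At the transition state, N8-C5 is less advanced than N1-C3. And where does the saddle point lie between the two ends? On average the two forming and breaking bonds stand at 50% of their change in bond order at the transition state, and the transition state is central.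

Now for the energies. Here is the convention: barriers are counted from the minimum at the reactant end of the path; unless something else is named they are given in electronic energy, in the gas phase, at ωB97M-V/def2-TZVP//B3LYP-D3(BJ)/def2-SVP. How high is the climb? The step has to pass a 26.3 kcal/mol barrier in electronic energy above the minimum at the reactant end of the path at ωB97M-V/def2-TZVP//B3LYP-D3(BJ)/def2-SVP in the gas phase. And where does it end? The step closes with a -0.5 kcal/mol reaction energy in electronic energy between the minima at the two ends of the path at ωB97M-V/def2-TZVP//B3LYP-D3(BJ)/def2-SVP in the gas phase.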